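`CC(C)(C)O/[C:8]([CH:1]=[CH2:9])=[CH:11]/[CH:10]=[CH:6]\[CH3:3]>>CC(C)(C)O[C:8](=[CH:1]/[CH3:9])/[CH:11]=[CH:10]\[CH:6]=[CH2:3]`

`CO/[C:8]([CH:1]=[CH2:9])=[CH:11]/[CH:10]=[CH:6]\[CH3:3]>>CO[C:8](=[CH:1]/[CH3:9])/[CH:11]=[CH:10]\[CH:6]=[CH2:3]`

As drawn, from left to right, either reaction is a [1,7]-sigmatropic hydrogen shift.

One group on C8 is the single change between the two structures: the tert-butoxy member carries a tert-butoxy group there, and the methoxy member carries a methoxy group. In the tert-butoxy member, the oxygen on C8 is joined to a carbon bearing three methyl groups; in the methoxy member, it is joined to one methyl group. Apart from this group, the two reactants are the same open triene, with a seven-carbon chain running C9, C1, C8, C11, C10, C6, C3. C9 is a methylene end and C3 a methyl end.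

In both reactions, H3-C3 breaks and H3-C9 forms, which carries H3 from one end of the chain to the other. Along the chain, C3-C6, C10-C11 and C8-C1 each rise to a double bond, while C6-C10, C11-C8 and C1-C9 each drop to a single bond.

The changed group stands on neither C3 nor C9. C8 is separated from C9 by C1 alone, and from C3 by C11, C10 and C6. Each product is again an open triene, now with a methyl end at C9 and a methylene end at C3, and its group still on C8.

The geometries come from the gas phase for both media; the zero of both barriers is the reactant at its lowest located minimum; the numbers compared are electronic energies at B3LYP-D3(BJ)/def2-SVP; no lower barrier is named where the two lie within 1.0 kcal/mol.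

In the gas phase one finds a barrier of 22.9 kcal/mol for the tert-butoxy member and of 25.4 kcal/mol for the methoxy member; the tert-butoxy member's is the lower by 2.5 kcal/mol.

In a conductor-like polarizable continuum model of toluene the calculation gives 23.2 kcal/mol for the tert-butoxy member and 25.6 kcal/mol for the methoxy member, a gap of 2.4 kcal/mol with the tert-butoxy member as the lower.

The change from the gas phase to the conductor-like model of toluene moves the tert-butoxy member's barrier by +0.3 kcal/mol and the methoxy member's by +0.2 kcal/mol; the gap, the methoxy member's barrier less the tert-butoxy member's, goes from +2.5 kcal/mol to +2.4 kcal/mol: a move of 0.1 kcal/mol.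

For the 164 pairs counted in this class, which 66 reactions make up, the median size of a barrier's move is 0.3 kcal/mol, that of a gap's move 0.1 kcal/mol; 0.3 kcal/mol or less is the move of eight gaps in ten; 102 of the pairs have a gap that is called in the gas phase: in the conductor-like model of toluene the order is kept in 98 of these, turned round in none and too close to call in 4; the count takes in this pair too.

Should a further pair of this class come up, take the gap in the gas phase as the estimate of the gap in the conductor-like model of toluene, usually to within 0.3 kcal/mol; a barrier by itself moves by 0.3 kcal/mol in the median, at least twice as far as a gap (0.1 kcal/mol); the 0.3 kcal/mol comes from the spread of the gaps' moves and says nothing of the error of the continuum model.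

This pair's own move of the gap, 0.1 kcal/mol, lies within the 0.3 kcal/mol that covers eight cases of ten; the pair's order holds: the tert-butoxy member has the lower barrier in the gas phase and in the conductor-like model of toluene.

How often such an estimate holds was counted on some computed cases of the class; for further cases it may hold less often.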